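Which bonds change in the step `ON1C[NH:5][C:9](=[O:3])[CH:4]=[CH:8]1>>ON1C[NH:5][CH:8]1[CH:4]=[C:9]=[O:3]`, and what does the calculation give for its barrier? N5-C8 has to be made and N5-C9 has to be broken. What is called its class here: steps of two public data sets, computed anew, whose bonds form, break and change in order between the same elements and in the same pattern as this one's.

The reactant is a six-membered ring that holds two nitrogen atoms and one carbonyl group. One ring nitrogen is unlabelled and bears a hydroxy group. It is bonded to C8 and to an unlabelled methylene carbon. That methylene carbon is bonded to N5, which bears one hydrogen. N5 is bonded to C9, which carries O3 as its carbonyl oxygen, making N5 an amide nitrogen. C9 is bonded to C4, and C4 is joined to C8 by a double bond. C4 and C8 each bear one hydrogen. N5 and C8 lie opposite each other in the drawn ring, three bonds apart by either way round. The carbon-carbon double bond thus stands between the hydroxy-bearing nitrogen and the carbonyl group.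

In the step, the new bond N5-C8 runs across the ring, and N5-C9 breaks, which removes the amide link. C8-C4 drops to a single bond, and C9-C4 rises to a double bond. C9-O3 is drawn as a double bond on both sides. No hydrogen changes place between the drawn structures.

The product is a ketene on a new four-membered ring. That ring consists of N5, C8, the methylene carbon and the hydroxy-bearing nitrogen. C8 now bears both ring nitrogens, its hydrogen and the side chain, in which C9 is bonded to C4 and O3 alone.

Barriers from the minimum at the reactant end of the path, in electronic energy, in the gas phase, on geometries optimised at B3LYP-D3(BJ)/def2-SVP. At M06-2X/def2-TZVP this step's barrier is 78.8 kcal/mol, at ωB97M-V/def2-TZVP 76.2 kcal/mol: a move by -2.6 kcal/mol. Eight of ten of the 181 steps of its class computed alike show a move between -2.2 kcal/mol and -0.9 kcal/mol, with a median of -1.5 kcal/mol: this step lies under the lower end of that span. A next step of this class computed alike: its barrier at M06-2X/def2-TZVP plus the class's median, give or take 0.7 kcal/mol, is what to expect at ωB97M-V/def2-TZVP: it held in eight of ten or more of these steps. On this step itself 78.8 kcal/mol with the median added gives 77.3 kcal/mol, 1.1 kcal/mol from the 76.2 kcal/mol at ωB97M-V/def2-TZVP: outside that allowance; without the median added the miss is 2.6 kcal/mol; this step is itself among the 181 steps counted.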